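`C[C@@H](CO)[NH:7][CH:3]=O`

The two formamides differ only in the group carried by N7: a 1-hydroxypropan-2-yl group in `C[C@@H](CO)[NH:7][CH:3]=O`, a cyclopropyl group in `O=[CH:3][NH:7]C1CC1`. N7 is itself a reacting atom. In each case N7-H7 breaks, C3-H3 breaks, and H7-H3 forms, giving the isocyanate and dihydrogen, as the labelled equation `C[C@@H](CO)[NH:7][CH:3]=O>>C[C@@H](CO)[N:7]=[C:3]=O.[H][H]` sets out. The reacting atoms form a ring of four atoms at the transition state. The varied group therefore sits directly on an atom that gives up a bond, and one atom away from C3. What does the exchange do to the barrier? Which of the three bonds, if any, responds to it at the saddle point?

On conventions, barriers are counted from the minimum at the reactant end of the path; unless something else is named they are given in electronic energy, in the gas phase, at ωB97M-V/def2-TZVP//B3LYP-D3(BJ)/def2-SVP. For the pair, from the cyclopropyl member to the 1-hydroxypropan-2-yl member the barrier in electronic energy above the minimum at the reactant end of the path at ωB97M-V/def2-TZVP//B3LYP-D3(BJ)/def2-SVP in the gas phase goes up by 1.6 kcal/mol, from 84.1 kcal/mol to 85.7 kcal/mol.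

Attention then turns to the geometry, and the bond at the substituted nitrogen is the natural place to start. For this bond the optimised structures show that N7-H7 at the transition state of the cyclopropyl member, 1.39 Å, and that bond at the transition state of the 1-hydroxypropan-2-yl member, 1.40 Å, are about the same. One atom further on lies the formyl carbon, where C3-H3 at the transition state of the cyclopropyl member, 1.53 Å, and that bond at the transition state of the 1-hydroxypropan-2-yl member, 1.50 Å, are about the same. For the new bond between the two hydrogens, H3-H7 at the transition state of the cyclopropyl member, 1.00 Å, and H7-H3 at the transition state of the 1-hydroxypropan-2-yl member, 1.00 Å, are about the same.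

How far has each bond changed? Here bond orders are Wiberg bond orders in the IAO basis, at B3LYP-D3(BJ)/def2-SVP. In the first member, N7-H7 is further along than H7-H3 at the transition state of the 1-hydroxypropan-2-yl member, and C3-H3 is further along than H7-H3 at the transition state of the 1-hydroxypropan-2-yl member. The cyclopropyl member is described in the same terms: N7-H7 is further along than H3-H7 at the transition state of the cyclopropyl member, and at the transition state of the cyclopropyl member, N7-H7 and C3-H3 are about equally far along. Averaged over the bonds, the mean share of their change in bond order that the three forming and breaking bonds have made at the transition state of the cyclopropyl member, 53%, and that at the transition state of the 1-hydroxypropan-2-yl member, 53%, are about the same. As to how evenly the bonds change, the synchronicity at the transition state of the cyclopropyl member, 0.84, and that at the transition state of the 1-hydroxypropan-2-yl member, 0.83, are about the same. On the position along the path, the transition state is central in both members.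

There remains the question of where the step ends, and on that point the reaction energy in electronic energy between the minima at the two ends of the path at ωB97M-V/def2-TZVP//B3LYP-D3(BJ)/def2-SVP in the gas phase for the cyclopropyl member, 26.5 kcal/mol, and that for the 1-hydroxypropan-2-yl member, 26.9 kcal/mol, are about the same.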